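I start from the drawing: `O=[C:7]1[CH2:5][CH:1]=[CH:9][C@@H:6](c2ccncc2)[O:8]1>>O=[C:7]=[O:8].c1cc(/[CH:6]=[CH:9]\[CH:1]=[CH2:5])ccn1`.

C6 bears the pyridyl ring. C6 also bears O8, one hydrogen and C9, and it is a stereocentre. C9 is doubly bonded to C1, and each of these two carbons carries one hydrogen. C1 is joined to C5, a methylene carbon. C5 is bonded to C7, the carbonyl carbon of the ester group. C7 is joined to O8, and that completes the ring. I count six ring atoms: five carbons and one oxygen. The ring as drawn holds one double bond, and the carbonyl oxygen on C7 stands outside the ring.

Now I read off which bonds change. C5-C7 breaks. C6-O8 breaks. C5-C1 rises to a double bond. C9-C6 rises to a double bond. O8-C7 rises to a double bond. C1-C9 drops to a single bond. So C7 leaves with both its oxygens, and C6, C9, C1 and C5 stay behind as a chain of four carbons with the pyridyl ring on C6.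

The step drawn here, read from left to right, is a retro-hetero-Diels-Alder loss of carbon dioxide from a 3,6-dihydro-2-pyranone to a diene.

Before I touch a number, I set out what a forecaster reasoned from these structures. The forecaster pictured both ring bonds lengthening in one concerted motion. That should give a single transition state and a path in one stage. The forecaster argued that the two breaking bonds would differ. Loosening C6-O8 should build up partial radical or cationic character at C6. The pyridyl ring and the C9-C1 double bond should stabilize that carbon. The oxygen side would gain the leaving character of a carboxylate-like fragment. Scission of C5-C7 would gain little extra stabilization. The forecaster concluded that C6-O8 would change earlier along the path than C5-C7. The forecaster reasoned that the barrier would stem from two sigma bonds breaking at once. It thought that the aryl group at C6 and the stability of carbon dioxide would lower that barrier somewhat. The forecaster guessed a value from these arguments. The forecaster judged that the transition state would be central.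

Now I walk the path, one question at a time. Unless something else is named, an energy here is an electronic energy at B3LYP-D3(BJ)/def2-SVP in the gas phase, and a barrier is counted from the minimum at the reactant end of the path. Bond orders are Wiberg bond orders in the IAO basis.

How many stages does the path have? The blind forecast that the path would run in one stage holds: the path runs in one stage.

I settle that and move on. I stop in the middle of the stretch and look at the two ring bonds that break. At 50% of the stretch of the path in which the bonds change the electronic energy at B3LYP-D3(BJ)/def2-SVP in the gas phase is 38.0 kcal/mol above the minimum at the reactant end of the path, with C5-C7 at 1.71 Å (bond order 0.71), C6-O8 at 2.17 Å (0.34).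

Next I want the top of the climb. Where does it lie? The transition state lies at 56% of the stretch of the path in which the bonds change. How high is it? The climb comes out as a barrier in electronic energy above the minimum at the reactant end of the path at B3LYP-D3(BJ)/def2-SVP in the gas phase that comes to 38.9 kcal/mol. Beside it stands a barrier in electronic energy above the minimum at the reactant end of the path at ωB97M-V/def2-TZVP//B3LYP-D3(BJ)/def2-SVP in the gas phase that comes to 46.7 kcal/mol. The blind forecast of 34.0 kcal/mol for the barrier in electronic energy above the minimum at the reactant end of the path at B3LYP-D3(BJ)/def2-SVP in the gas phase came out 4.9 kcal/mol too low. On the location of the saddle point, the blind forecast that the transition state would be central holds: judged by how far the bond changes have come, the transition state is central.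

Do the two breaking bonds move as one, or does one go ahead of the other? I take each bond in turn. C6-O8 reaches half of its change at 42% of the stretch of the path in which the bonds change, and C5-C7 reaches half of its change at 63% of that stretch. The blind forecast that C6-O8 would change before C5-C7 along the path holds: along the path C5-C7 lags behind C6-O8.

I look past the transition state at the same two bonds once more. At 98% of the stretch of the path in which the bonds change the electronic energy at B3LYP-D3(BJ)/def2-SVP in the gas phase is 18.1 kcal/mol above the minimum at the reactant end of the path, with C5-C7 at 2.34 Å (bond order 0.09), C6-O8 at 2.48 Å (0.02).

At 98% of that stretch the path is not yet at its end: the energy there lies 19.9 kcal/mol above the minimum at the product end of the path. For the whole step the calculation gives a reaction energy in electronic energy between the minima at the two ends of the path at B3LYP-D3(BJ)/def2-SVP in the gas phase that comes to -1.8 kcal/mol.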